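Exam question: how high is the barrier of the step below, and on what does that number depend?

In `[CH2:9]=[O+:7][O-:2].C[N:8](C)/[CH:4]=[CH:6]/C=O>>C[N:8](C)[C@H:4]1[CH2:9][O:7][O:2][C@@H:6]1C=O`, C4 carries the dimethylamino group through N8, C6 carries the formyl group, and a double bond joins C4 and C6. In the other partner, `[CH2:9]=[O+:7][O-:2]`, C9 is a methylene end, O7 is the middle atom with the positive formal charge, and O2 is the terminal oxygen with the negative one. The step drawn here, read from left to right, is a 1,3-dipolar cycloaddition of a carbonyl oxide to an alkene. The new bonds C9-C4 and O2-C6 form, C9-O7 drops to a single bond, and C4-C6 drops to a single bond. The product holds a five-membered ring. The transition state between these ends is exo, with the formyl group s-cis to the C4-C6 double bond.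

How high does it stand, in which kind of energy, and counted from where? Unless something else is named, an energy here is an electronic energy at ωB97M-V/def2-TZVP on geometries from B3LYP-D3(BJ)/def2-SVP in the gas phase, and a barrier is counted from the separated molecules. On that footing, the step has a barrier of 2.6 kcal/mol in electronic energy above the separated molecules at ωB97M-V/def2-TZVP//B3LYP-D3(BJ)/def2-SVP in the gas phase.

Zero-point energy is the vibrational energy that a molecule retains at absolute zero. With this term included, the step has a barrier of 4.3 kcal/mol in electronic energy with zero-point energy above the separated molecules at ωB97M-V/def2-TZVP//B3LYP-D3(BJ)/def2-SVP in the gas phase. Passing to enthalpy, the calculation finds a barrier of 3.4 kcal/mol in enthalpy above the separated molecules at ωB97M-V/def2-TZVP//B3LYP-D3(BJ)/def2-SVP in the gas phase. Free energy comes next, with a barrier of 17.1 kcal/mol in free energy (harmonic, 1 atm) above the separated molecules at ωB97M-V/def2-TZVP//B3LYP-D3(BJ)/def2-SVP in the gas phase. The treatment of the low modes brings a barrier of 17.2 kcal/mol in free energy (low modes after Grimme, 1 atm) above the separated molecules at ωB97M-V/def2-TZVP//B3LYP-D3(BJ)/def2-SVP in the gas phase. Changing the standard state gives a barrier of 15.2 kcal/mol in free energy (harmonic, 1 M) above the separated molecules at ωB97M-V/def2-TZVP//B3LYP-D3(BJ)/def2-SVP in the gas phase. Combining that standard state with the low-mode treatment gives a barrier of 15.3 kcal/mol in free energy (low modes after Grimme, 1 M) above the separated molecules at ωB97M-V/def2-TZVP//B3LYP-D3(BJ)/def2-SVP in the gas phase.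

All of these start from the separated molecules. The two partners also form a complex, and this minimum at the reactant end of the path is a starting point of its own. From there, the step has a barrier of 13.9 kcal/mol in electronic energy above the complex of the two partners at ωB97M-V/def2-TZVP//B3LYP-D3(BJ)/def2-SVP in the gas phase. The matching free-energy value is a barrier of 15.2 kcal/mol in free energy (low modes after Grimme, 1 M) above the complex of the two partners at ωB97M-V/def2-TZVP//B3LYP-D3(BJ)/def2-SVP in the gas phase.

How far apart do the two zeros lie? Counted from the complex of the two partners the barrier in electronic energy at B3LYP-D3(BJ)/def2-SVP in the gas phase is 13.4 kcal/mol higher than counted from the separated molecules. One caution: in a basis of this size each partner borrows the other's basis functions once the two are close, which lowers the complex and the transition state by a few kcal/mol against the separated molecules (basis-set superposition).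

Where does the step lead? The step has a reaction energy of -42.0 kcal/mol in electronic energy between the minima at the two ends of the path at ωB97M-V/def2-TZVP//B3LYP-D3(BJ)/def2-SVP in the gas phase. The path has a reaction energy of -33.4 kcal/mol in electronic energy between the minima at the two ends of the path at B3LYP-D3(BJ)/def2-SVP in the gas phase.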